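`Fc1cc(F)cc([C@:3]23O[C@H:2]([CH:4]=[CH:9]2)[C:5](C(F)(F)F)=[C:8]3C(F)(F)F)c1`

The groups on and next to the reacting atoms can be read directly from the drawing: a difluorophenyl group on C3, one hydrogen on C2, a trifluoromethyl group on each of C5 and C8, and one hydrogen on each of C4 and C9, in `Fc1cc(F)cc([C@:3]23O[C@H:2]([CH:4]=[CH:9]2)[C:5](C(F)(F)F)=[C:8]3C(F)(F)F)c1>>Fc1cc(F)cc(-[c:3]2o[cH:2][c:5](C(F)(F)F)[c:8]2C(F)(F)F)c1.[CH:9]#[CH:4]`. As drawn, from left to right, this step is a retro-Diels-Alder loss of an alkyne from a 7-oxanorbornadiene to a furan.

The reactant is a bicycle with C3 and C2 as its two bridgehead carbons. Three bridges join them: a single oxygen atom, the pair C9 and C4 linked by a double bond, and the pair C8 and C5 linked by a second double bond. The carbons C3, C9, C4, C2, C5 and C8 make up a six-membered ring, and the oxygen spans that ring from C3 to C2. The two alkene bridges differ in what they carry: C4 and C9 bear hydrogen, while C5 and C8 bear the trifluoromethyl groups. C3 is a fully substituted bridgehead, with its aryl group, and C2 keeps a hydrogen.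

Two bonds break in this step, C3-C9 and C2-C4, and these are the single bonds that tie the C4 and C9 pair to the bridgeheads. C3-C8 rises to a double bond, C5-C2 rises to a double bond, and C8-C5 drops to a single bond. C4-C9 becomes the triple bond of acetylene, with one hydrogen on each carbon. New on the other side is the five-membered furan ring of oxygen, C3, C8, C5 and C2, with the difluorophenyl group on C3 and a hydrogen on C2.

Electronic energies in the gas phase, barriers from the reactant at its lowest located minimum; both levels on geometries from B3LYP-D3(BJ)/def2-SVP. 34.2 kcal/mol at B3LYP-D3(BJ)/def2-SVP, 40.0 kcal/mol at ωB97M-V/def2-TZVP: this step's barrier moves by +5.8 kcal/mol between the two. For that change the class's median is +5.4 kcal/mol over 153 steps computed alike; eight of ten lie between +3.9 kcal/mol and +7.1 kcal/mol; this step lies inside that span. In eight of ten or more of these steps the class's median, added to the barrier at B3LYP-D3(BJ)/def2-SVP, gave the barrier at ωB97M-V/def2-TZVP to within 1.7 kcal/mol: on a next step of the class computed alike allow for that much. On this step itself 34.2 kcal/mol with the median added gives 39.6 kcal/mol, 0.4 kcal/mol from the 40.0 kcal/mol at ωB97M-V/def2-TZVP: within that allowance.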